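`CC(C)C[C@@H:3]1[CH:9]=[CH:6][O:7]1>>CC(C)C/[CH:3]=[CH:9]/[CH:6]=[O:7]`

`C[Si](C)(C)[C@H:3]1[CH:9]=[CH:6][O:7]1>>C[Si](C)(C)/[CH:3]=[CH:9]/[CH:6]=[O:7]`

Each of the two reactions drawn here, read from left to right, is a four-electron ring opening of a 2H-oxete.

One change separates the two structures: the group on C3, isobutyl in the isobutyl member and trimethylsilyl in the trimethylsilyl member. Each reactant is a four-membered ring of three carbons and one oxygen. Walking round it: C3 is the saturated carbon, bonded to C9 and O7; C9 and C6 share the ring's double bond; O7 links C6 to C3. In both reactions O7-C3 breaks. No new connection appears. C6-C9 drops to a single bond, O7-C6 rises to a double bond, and C9-C3 rises to a double bond. The changed group sits directly on C3, an atom that loses a bond. Each product is an open-chain unsaturated aldehyde: C6 is the aldehyde carbon, O7 its oxygen, and C3 carries the changed group, drawn trans to C6 across the C9-C3 double bond.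

Both levels are asked on one set of geometries, optimised at B3LYP-D3(BJ)/def2-SVP; all barriers here are electronic energies in the gas phase; no lower barrier is named where the two lie within 1.0 kcal/mol; both members' barriers are counted from the reactant at its lowest located minimum.

At B3LYP-D3(BJ)/def2-SVP the calculation gives 22.8 kcal/mol for the isobutyl member and 25.4 kcal/mol for the trimethylsilyl member; the gap is 2.6 kcal/mol, and the lower barrier is the isobutyl member's.

At B3LYP-D3(BJ)/def2-TZVP the barrier is 20.0 kcal/mol for the isobutyl member and 23.0 kcal/mol for the trimethylsilyl member: the two lie 3.0 kcal/mol apart, and the isobutyl member has the lower barrier.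

With the change of level the isobutyl member's barrier moves by -2.8 kcal/mol and the trimethylsilyl member's by -2.4 kcal/mol; with its sign, as the trimethylsilyl member's barrier less the isobutyl member's, the gap reads +2.6 kcal/mol and then +3.0 kcal/mol: a move of 0.4 kcal/mol.

Taking the counted pairs of the class together, 368 pairs of 264 reactions, the same change of level moves a barrier by 1.8 kcal/mol in the median and a pair's gap by 0.3 kcal/mol, sizes without sign; eight of ten gaps move by 0.6 kcal/mol or less; the order that is called at B3LYP-D3(BJ)/def2-SVP, in 296 pairs, stands at B3LYP-D3(BJ)/def2-TZVP in 291, is turned round in none and is too close to call in 5; this pair is one of those counted.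

If a further pair of this class is in question, the estimate of the gap at B3LYP-D3(BJ)/def2-TZVP is the gap at B3LYP-D3(BJ)/def2-SVP, to within 0.6 kcal/mol in eight cases of ten; a single barrier is another matter: its median move, 1.8 kcal/mol, is at least twice the gap's, 0.3 kcal/mol; what is counted is how the change of level carries through a pair, not the error of either level.

For this pair the gap's move is 0.4 kcal/mol: within the 0.6 kcal/mol of eight in ten; the isobutyl member has the lower barrier at B3LYP-D3(BJ)/def2-SVP and at B3LYP-D3(BJ)/def2-TZVP alike: the order holds.

How often such an estimate holds was counted on some computed cases of the class; for further cases it may hold less often.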